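The bonds to be made and broken in `C/[CH:3]=[CH:9]\[CH3:6].C/[N:8]=[CH:7]/C>>C[NH:8][CH:7](C)[CH:3](C)[CH:9]=[CH2:6]` are three: C7-C3 and N8-H6 form, and C6-H6 breaks. In `C/[CH:3]=[CH:9]\[CH3:6]` the double bond lies between C3 and C9, and C9 is joined to C6, a methyl carbon that holds H6. In `C/[N:8]=[CH:7]/C` the double bond lies between C7 and N8, and each of these two atoms bears a methyl group. H6 has to pass from C6 to N8, and C3 has to gain C7 as a neighbour.

The remaining changes can be read off the drawn structures as well. C9-C3 drops to a single bond, C6-C9 rises to a double bond, and C7-N8 drops to a single bond. In `C[NH:8][CH:7](C)[CH:3](C)[CH:9]=[CH2:6]`, C3 bears a methyl group and is joined to C7 and C9; C7 bears a methyl group and is joined to N8; and N8 holds the former H6 and a methyl group. Neither C7 and N8 nor C3 and C9 are parted, and C6 stays bonded to C9. Counted through C3, C9, C6, H6, N8 and C7, the reacting atoms form a ring of six atoms at the transition state.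

The drawn structures leave two matters open for this case: the place of the transition state along the path and its height. The level is B3LYP-D3(BJ)/def2-SVP in the gas phase and the energies are given in electronic energy, unless something else is named; a barrier is counted from the complex of the two partners. By bond order is meant the Wiberg bond order in the IAO basis.

The atoms to follow along the path are H6 with its two partners C6 and N8, and the pair C7 and C3. 1% into the stretch of the path in which the bonds change, the electronic energy at B3LYP-D3(BJ)/def2-SVP in the gas phase stands at 10.6 kcal/mol above the complex of the two partners; C7-C3 is 2.63 Å long (bond order 0.04), N8-H6 is 1.93 Å long (0.06), C6-H6 is 1.11 Å long (0.87).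

Where on the path does the transition state lie? The transition state comes at 40% of the stretch of the path in which the bonds change, and judged by how far the bond changes have come, the transition state is central.

How high does that point stand? The calculation gives a barrier of 32.0 kcal/mol in electronic energy above the complex of the two partners at B3LYP-D3(BJ)/def2-SVP in the gas phase. Right beside it stands a barrier of 38.6 kcal/mol in electronic energy above the complex of the two partners at ωB97M-V/def2-TZVP//B3LYP-D3(BJ)/def2-SVP in the gas phase. The path runs in one stage.

Then the eye returns to C6-H6, N8-H6 and C7-C3. 76% into the stretch of the path in which the bonds change, the electronic energy at B3LYP-D3(BJ)/def2-SVP in the gas phase stands at 17.4 kcal/mol above the complex of the two partners; C7-C3 is 2.02 Å long (bond order 0.68), N8-H6 is 1.02 Å long (0.85), C6-H6 is 2.02 Å long (0.05).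

At 76% of that stretch the path is not yet at its end: the energy there lies 24.0 kcal/mol above the minimum at the product end of the path. For the whole step, the computed balance is a reaction energy in electronic energy between the minima at the two ends of the path at B3LYP-D3(BJ)/def2-SVP in the gas phase that comes to -6.6 kcal/mol.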